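`C[CH2:9]OC(O)(O)[CH:7]=[O:5]`

Which bonds have to be made and broken among C9, C7, O5 and H9 as you read this reaction: `C[CH2:9]OC(O)(O)[CH:7]=[O:5]>>C[CH:9]1OC(O)(O)[CH:7]1[OH:5]`? A carbon-carbon bond forms, a hydrogen-oxygen bond forms, a carbon-hydrogen bond breaks and a carbon-oxygen double bond becomes a single bond: this pattern the step shares with the other members of its class, steps that start from one molecule, all from two public data sets, all recomputed at one level. The sorting looks at the changing bonds and at which of them share an atom, at nothing beyond in the molecule; the members hold up to 10 non-hydrogen atoms.

Now look at the reactant. It is an ethyl ether: its oxygen joins the ethyl group to a carbon that carries two hydroxy groups, and that same carbon carries the aldehyde group. What does each reacting atom carry? C9 is the methylene carbon of the ethyl group, bonded to the methyl carbon, the ether oxygen and two hydrogens, one of which is H9. C7 is the aldehyde carbon, with its own hydrogen and a double bond to O5. And O5? It is the carbonyl oxygen, bonded to C7 alone.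

Where does H9 end up? C9-H9 breaks and O5-H9 forms, which hands H9 from carbon to oxygen. C7-O5 drops to a single bond. C9 and C7 are linked through the ether oxygen and the carbon with the two hydroxy groups, and C9-C7 forms between them. At the saddle point, C9, H9, O5 and C7 form a ring of four atoms.

What is new in the product? You get an oxetane, a four-membered ring of C9, C7, the ether oxygen and the carbon with the two hydroxy groups. C7 bears a new hydroxy group, and C9 bears the methyl group and one hydrogen.

The two barriers told here count from the minimum at the reactant end of the path; in this class one molecule passes through the saddle point; all at B3LYP-D3(BJ)/def2-SVP, geometries and harmonic frequencies too, as an ideal gas at 298.15 K and 1 atm. A Gibbs free energy of activation adds to the electronic barrier the changes in zero-point energy, thermal enthalpy and, times minus the temperature, entropy. This step's barrier: 82.4 kcal/mol in electronic energy, 80.5 kcal/mol in free energy; the correction is -1.9 kcal/mol. Counted over 96 of the class's steps, the correction has a median of -2.3 kcal/mol; the middle four fifths reach from -3.3 kcal/mol to -1.1 kcal/mol; the step told here lies inside that range. For a further step of the class: its electronic barrier less 2.3 kcal/mol, margin 1.2 kcal/mol: enough in at least four of five counted steps. The rule's answer for this step is 80.1 kcal/mol, the calculated barrier 80.5 kcal/mol; they part by 0.4 kcal/mol: inside the margin.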